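`C[C:3]#[N+:4][O-:1].C[C:9](C)=[CH2:8]`

Two bonds to make, C3-C9 and O1-C8, and none to break, in this reaction: `C[C:3]#[N+:4][O-:1].C[C:9](C)=[CH2:8]>>C[C:3]1=[N:4][O:1][CH2:8][C:9]1(C)C`. As drawn, from left to right, this step is a 1,3-dipolar cycloaddition of a nitrile oxide to an alkene. On the left stands the nitrile oxide: a methyl group on C3, C3 triple-bonded to N4, N4 bonded to O1, with the formal plus charge on N4 and the formal minus charge on O1. The alkene is isobutene: C9 carries two methyl groups and is double-bonded to C8, a methylene end with two hydrogens. C3-N4 drops to a double bond, and C9-C8 drops to a single bond. The product carries no formal charges, and its ring, as drawn, has five atoms, in the sequence C3, N4, O1, C8, C9. Each barrier stands above the separated molecules; nothing was optimised in a solvent model: the gas-phase geometries are kept, and the energy in such a model is computed on them as they are; one level serves throughout, B3LYP-D3(BJ)/def2-SVP, and the energies are electronic. For this step the calculation gives a barrier of 14.1 kcal/mol in the gas phase and of 15.9 kcal/mol in a conductor-like polarizable continuum model of acetonitrile; the shift with the change of medium is +1.8 kcal/mol. With 1,540 steps of this class counted, a median shift of +1.6 kcal/mol is found, and a span of +0.8 kcal/mol to +3.0 kcal/mol for eight of ten; this step belongs to those counted and lies within that span. Where a further step of this class comes in, add 1.6 kcal/mol to its barrier in the gas phase to estimate the one in the conductor-like model of acetonitrile, plus or minus 1.4 kcal/mol (so far does the span reach from its median); the margin takes up the spread of the shift: how near a continuum model comes to a real solvent is another matter; more than half of the median shift is margin here (1.4 kcal/mol of 1.6 kcal/mol): the direction carries to a further step, the size much less so. With this step's own numbers the rule reads 14.1 kcal/mol plus 1.6 kcal/mol, or 15.7 kcal/mol, beside 15.9 kcal/mol computed in the conductor-like model of acetonitrile; the gap, 0.2 kcal/mol, lies inside the margin; the barrier in the gas phase, left as it is, lies 1.8 kcal/mol from the value computed in the conductor-like model of acetonitrile.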